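Look at the two partners as drawn. In `[F:8][C:7][F:5]` the carbon C7 carries two fluorine atoms, F8 and F5, and nothing else. In `C[C:9]#[C:1]C` the triple bond runs between C9 and C1, and each of these carbons bears one methyl group. The product is `C[C:9]1=[C:1](C)[C@:7]1([F:8])[F:5]`. Which bonds must appear? C7-C9 forms and C7-C1 forms, so a three-membered ring closes, with both fluorines still on C7.

What would you say about the energies with no computer at hand? The forecaster reasoned that the fluorine lone pairs stabilise the free carbene and that this stabilisation would have to be disrupted on the way to the ring. The forecaster thought that the methyl groups would help the approach somewhat. The forecaster judged an alkyne to be a poorer partner than an alkene. The forecaster argued that two sigma bonds replace one pi bond, and it reasoned that the small unsaturated ring would take back part of the energy released.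

Now you need an energy, and with it a convention: the level is ωB97M-V/def2-TZVP//B3LYP-D3(BJ)/def2-SVP in the gas phase and the energies are given in electronic energy, unless something else is named; a barrier is counted from the complex of the two partners. For the saddle point the calculation finds a barrier of 10.8 kcal/mol in electronic energy above the complex of the two partners at ωB97M-V/def2-TZVP//B3LYP-D3(BJ)/def2-SVP in the gas phase. On the height of the climb, the blind forecast of 14.0 kcal/mol for the barrier in electronic energy above the complex of the two partners at ωB97M-V/def2-TZVP//B3LYP-D3(BJ)/def2-SVP in the gas phase was 3.2 kcal/mol too high. Across the whole step you have a reaction energy of -47.6 kcal/mol in electronic energy between the minima at the two ends of the path at ωB97M-V/def2-TZVP//B3LYP-D3(BJ)/def2-SVP in the gas phase. The blind forecast of -38.0 kcal/mol for the reaction energy in electronic energy between the minima at the two ends of the path at ωB97M-V/def2-TZVP//B3LYP-D3(BJ)/def2-SVP in the gas phase was 9.6 kcal/mol too high.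

Is that the only number you may call the barrier? Walk through the kinds of energy with me. With the zero-point term, going from electronic energy to electronic energy with zero-point energy at B3LYP-D3(BJ)/def2-SVP in the gas phase moves the barrier, counted from the complex of the two partners, by 0.3 kcal/mol, which counts as about the same. The enthalpy of activation is the difference in heat content between the saddle point and the starting minimum, thermal terms included. Here going from electronic energy to enthalpy at B3LYP-D3(BJ)/def2-SVP in the gas phase moves the barrier, counted from the complex of the two partners, by 0.9 kcal/mol, which counts as about the same. Next comes the free energy, where going from electronic energy to free energy (harmonic, 1 atm) at B3LYP-D3(BJ)/def2-SVP in the gas phase raises the barrier, counted from the complex of the two partners, by 4.1 kcal/mol. How are the low modes treated? With the other treatment the same saddle point shows a barrier of 13.2 kcal/mol in free energy (low modes after Grimme, 1 atm) above the complex of the two partners at ωB97M-V/def2-TZVP//B3LYP-D3(BJ)/def2-SVP in the gas phase. Changing the standard state leaves you with a barrier of 13.2 kcal/mol in free energy (low modes after Grimme, 1 M) above the complex of the two partners at ωB97M-V/def2-TZVP//B3LYP-D3(BJ)/def2-SVP in the gas phase.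

Last, what do other levels say on the same geometries? Side by side, with the saddle point and the minima on both sides kept as optimised at B3LYP-D3(BJ)/def2-SVP, the barrier in electronic energy above the complex of the two partners in the gas phase comes to 6.2 kcal/mol at B3LYP-D3(BJ)/def2-SVP, 4.9 kcal/mol at PBE0-D3(BJ)/def2-TZVP, 9.1 kcal/mol at ωB97X-D/6-311+G(d,p) and 10.8 kcal/mol at ωB97M-V/def2-TZVP. Against the level of the geometry itself, set against B3LYP-D3(BJ)/def2-SVP, PBE0-D3(BJ)/def2-TZVP//B3LYP-D3(BJ)/def2-SVP lowers the barrier, counted from the complex of the two partners, by 1.3 kcal/mol, both in electronic energy in the gas phase. For the remaining comparison, set against B3LYP-D3(BJ)/def2-SVP, ωB97X-D/6-311+G(d,p)//B3LYP-D3(BJ)/def2-SVP raises the barrier, counted from the complex of the two partners, by 2.9 kcal/mol, both in electronic energy in the gas phase.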